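A: The forecaster saw the structures and the bonds that change, and it saw no number of the calculation. No energy, length or charge reached it. Here is the step as drawn: `C[C:6]1=[C:7](C2CC2)[O:1][C:10](=[O:5])[C:8]1=[O:4]>>C[C:6]([C:7](C1CC1)=[O:1])=[C:8]=[O:4].[C-:10]#[O+:5]`.

B: Name it, then walk me through the drawing.

A: As drawn, from left to right, this step is a loss of carbon monoxide from a furan-2,3-dione to an alpha-oxoketene.

A: The ring has five atoms: C6, C7, O1, C10 and C8. C6 carries the methyl group and C7 the cyclopropyl group. C10 carries O5 and is bonded to O1 and to C8. O1-C10 and C10-C8 break, and C10 leaves with O5 as carbon monoxide. In the open chain that remains, O1-C7 rises to a double bond, C8-C6 rises to a double bond and C6-C7 drops to a single bond, while in the carbon monoxide C10-O5 rises to a triple bond.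

B: That much is the drawing. What did the forecaster make of the two breaking bonds?

A: The forecaster reasoned that C10-C8 should be the weaker bond, since it joins two electron-poor carbonyl carbons. It thought that stretching this bond should build ketene character at C8 straight away, and it expected a marked elongation at the transition state. The forecaster judged O1-C10 to be a normal ester bond, strengthened by the lone pairs of O1. It expected a moderate stretch there, with O1 still partly bound to C10.

B: And the height of the climb, and the look of the saddle point?

A: The forecaster reasoned that the height should depend on how well the growing ketene and ketone repay the stretching bonds. The forecaster pictured one bond well stretched and the other only partly broken, and it expected a transition state roughly midway between reactant and product.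

B: Then over to the calculation. Which energies come first?

A: What follows is free energy (harmonic, 1 M) at ωB97M-V/def2-TZVP on geometries from B3LYP-D3(BJ)/def2-SVP in the gas phase wherever nothing else is named, with each barrier counted from the reactant at its lowest located minimum. Between the two sides of the step the calculation finds a 2.4 kcal/mol reaction energy in free energy (harmonic, 1 M) between the separate, relaxed molecules of the two sides at ωB97M-V/def2-TZVP//B3LYP-D3(BJ)/def2-SVP in the gas phase.

B: And the climb itself?

A: The ring opens and expels carbon monoxide over a 27.5 kcal/mol barrier in free energy (harmonic, 1 M) above the reactant at its lowest located minimum at ωB97M-V/def2-TZVP//B3LYP-D3(BJ)/def2-SVP in the gas phase. The blind forecast of 30.0 kcal/mol for the barrier in free energy (harmonic, 1 M) above the reactant at its lowest located minimum at ωB97M-V/def2-TZVP//B3LYP-D3(BJ)/def2-SVP in the gas phase was 2.5 kcal/mol too high.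

B: Now the lengths, one bond at a time. Take the bond to the ring oxygen.

A: The ring starts with O1-C10 measuring 1.39 Å at the reactant end of the path, and the saddle point has O1-C10 measuring 2.11 Å at the transition state. The forecast of 1.72 Å for O1-C10 was 0.39 Å too short.

B: And the bond between the two carbonyl carbons?

A: The ring starts with C10-C8 measuring 1.55 Å at the reactant end of the path, and the saddle point has C10-C8 measuring 2.16 Å at the transition state. The forecast of 2.05 Å for C10-C8 was 0.11 Å too short, which counts as a hit.

B: Where does the charge sit along the way?

A: The bond orders are of Wiberg's kind, in the IAO basis and the charges are IAO charges, at B3LYP-D3(BJ)/def2-SVP. O1 starts with a charge of -0.33 e on O1 at the reactant end of the path and reaches a charge of -0.44 e on O1 at the transition state. C10 has a charge of 0.47 e on C10 at the reactant end of the path and then a charge of 0.25 e on C10 at the transition state. C8 shows a charge of 0.29 e on C8 at the reactant end of the path and then a charge of 0.43 e on C8 at the transition state.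

B: What do the bond orders look like at the saddle point?

A: The two breaking bonds stand at a bond order of 0.22 for O1-C10 and a bond order of 0.30 for C10-C8. The departing carbon has a bond order of 2.40 for C10-O5. The ketene end shows a bond order of 1.46 for C8-C6 and a bond order of 1.96 for C8-O4. The ketone end shows a bond order of 1.58 for O1-C7 and a bond order of 1.16 for C6-C7.

B: How far have the two breaking bonds come, then, and how does the path run?

A: O1-C10 stands at 79% of its change in bond order, and C10-C8 stands at 66% of its change in bond order. The two breaking bonds have made 72% of their change in bond order on average. Along the path C10-C8 lags behind O1-C10. The path runs in one stage. The blind forecast that the transition state would be central does not hold: this is a late transition state.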